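`CCOC(=O)[C:6]1=[CH:2][O:4][C:1]1(C)C>>CCOC(=O)[C:6]([CH:2]=[O:4])=[C:1](C)C`

`C[C:1]1(C)[O:4][CH:2]=[C:6]1C(=O)C(F)(F)F>>C[C:1](C)=[C:6](C(=O)C(F)(F)F)[CH:2]=[O:4]`

The two reactions drawn here belong to one class: read from left to right, each is a four-electron ring opening of a 2H-oxete.

The ethoxycarbonyl member and the trifluoroacetyl member share one reacting framework. Each reactant is a four-membered ring of three carbons and one oxygen, with one carbon-carbon double bond in the ring. The ring atoms run C1, O4, C2, C6 and back to C1: C1 carries two methyl groups, C2 carries one hydrogen, and the ring double bond joins C2 and C6. In both reactions O4-C1 breaks, which opens the ring, and no bond forms between atoms that were unconnected. O4-C2 rises to a double bond, C6-C1 rises to a double bond, and C2-C6 drops to a single bond. The one group that is changed stands on C6, a ring atom directly bonded to C1 and an end of both C6-C1 and C2-C6. In the ethoxycarbonyl member C6 carries a carbonyl carbon bearing an ethoxy group; in the trifluoroacetyl member it carries a carbonyl carbon bearing a trifluoromethyl group. Each product is an open chain: C2 and O4 form an aldehyde group on C6, and C6 is double-bonded to C1, which keeps its two methyl groups.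

One set of geometries, from the gas phase, serves both media; a barrier means, for both members, the height above the reactant at its lowest located minimum; the kind of energy and the level stay the same throughout: electronic energy, at B3LYP-D3(BJ)/def2-SVP; gaps of 1.0 kcal/mol or less are left uncalled. In the gas phase one finds a barrier of 20.0 kcal/mol for the ethoxycarbonyl member and of 18.9 kcal/mol for the trifluoroacetyl member; between the two lies a gap of 1.1 kcal/mol, the trifluoroacetyl member being the lower. The ethoxycarbonyl member comes to a barrier of 19.0 kcal/mol in a conductor-like polarizable continuum model of toluene, the trifluoroacetyl member to one of 17.6 kcal/mol; the gap is 1.4 kcal/mol, and the lower barrier is the trifluoroacetyl member's. The barriers move by -1.0 kcal/mol for the ethoxycarbonyl member and by -1.3 kcal/mol for the trifluoroacetyl member between the gas phase and the conductor-like model of toluene: the gap (the trifluoroacetyl member's barrier less the ethoxycarbonyl member's) goes from -1.1 kcal/mol to -1.4 kcal/mol and so moves by 0.3 kcal/mol. Among 368 counted pairs that 264 reactions of the class form, a gap moves by 0.2 kcal/mol in the median where a barrier moves by 1.0 kcal/mol (sizes alone), and by 0.5 kcal/mol or less in eight pairs of ten; among the 296 pairs with a called gap in the gas phase the order is the same in the conductor-like model of toluene for 289, the other way round for none and too close to call for 7; this pair is among those counted. Where a further pair of the class comes in, carry the gap over from the gas phase to the conductor-like model of toluene unchanged and allow 0.5 kcal/mol, which covers eight cases of ten; the barriers themselves move at least twice as far: 1.0 kcal/mol in the median against 0.2 kcal/mol; what is counted is what the change of medium does to a pair's gap, not the error of the continuum model. For this pair the gap's move is 0.3 kcal/mol: within the 0.5 kcal/mol that covers eight cases of ten; and the order stands: the lower barrier is the trifluoroacetyl member's in the gas phase and in the conductor-like model of toluene.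

How often such an estimate holds was counted on some computed cases of the class; for further cases it may hold less often.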